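`COC(=O)C[N+:7](=[CH2:3])[O-:2].N#CC[CH:8]=[CH2:5]>>COC(=O)C[N:7]1[CH2:3][CH2:5][C@@H:8](CC#N)[O:2]1`

`CC[N+:7](=[CH2:3])[O-:2].N#CC[CH:8]=[CH2:5]>>CC[N:7]1[CH2:3][CH2:5][C@@H:8](CC#N)[O:2]1`

Taken from left to right as drawn, each of the two reactions is a 1,3-dipolar cycloaddition of a nitrone to an alkene.

The single change between the two structures is the group on N7: a (methoxycarbonyl)methyl group in the (methoxycarbonyl)methyl member, an ethyl group in the ethyl member. On the left-hand side of each reaction stand two molecules. One is the nitrone, in which N7 bears that group, a double bond to C3 and a single bond to O2, with a formal positive charge on N7 and a formal negative charge on O2. The other, identical in both members, is an alkene with a double bond between C5 and C8 and a cyanomethyl group on C8. The right-hand side of each reaction is one molecule, a neutral five-membered ring that runs through N7, C3, C5, C8 and O2. In both members the new bonds are C3-C5 and O2-C8. C3-N7 drops to a single bond, C5-C8 drops to a single bond, and the two formal charges are gone. The varied group stands directly on N7 on both sides, an atom whose bonds change. In the (methoxycarbonyl)methyl member the ester group stands further off, on the methylene carbon bonded to N7; in the ethyl member that methylene carbon bears a methyl group.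

Either member's reaction energy is a difference between the separate, relaxed molecules of the two sides: right-hand side less left-hand side; reaction energies are ranked with their signs, the more negative being the lower, and not ranked at 1.0 kcal/mol or less apart; the same structures, those optimised at B3LYP-D3(BJ)/def2-SVP, are used at both levels; only the level changes; the reaction energies stay electronic and in the gas phase. At B3LYP-D3(BJ)/def2-SVP, -38.7 kcal/mol is computed as the reaction energy of the (methoxycarbonyl)methyl member, -33.5 kcal/mol as that of the ethyl member, so that the (methoxycarbonyl)methyl member lies 5.2 kcal/mol lower. The (methoxycarbonyl)methyl member has a reaction energy of -30.0 kcal/mol at B3LYP-D3(BJ)/def2-TZVP, the ethyl member one of -26.4 kcal/mol; the two differ by 3.6 kcal/mol, with the (methoxycarbonyl)methyl member the lower. On paper, the ethyl member's reaction forwards and the (methoxycarbonyl)methyl member's backwards add up to an exchange, whose energy is the ethyl member's reaction energy less the (methoxycarbonyl)methyl member's. As the level changes, the (methoxycarbonyl)methyl member's reaction energy shifts by +8.7 kcal/mol, the ethyl member's by +7.1 kcal/mol: the difference goes from +5.2 kcal/mol to +3.6 kcal/mol, a change of 1.6 kcal/mol. From 654 reactions of this class 542 pairs were formed and counted: 0.6 kcal/mol is the median size of a difference's change, 7.4 kcal/mol that of a reaction energy's shift; in eight pairs out of ten the change is 1.2 kcal/mol or less; 389 pairs can be ranked at B3LYP-D3(BJ)/def2-SVP, and at B3LYP-D3(BJ)/def2-TZVP the ranking is unchanged in 358, reversed in none and lost, as too close, in 31; this pair was itself counted for the class. In the case of one more pair from this class, take the difference at B3LYP-D3(BJ)/def2-TZVP to be its value at B3LYP-D3(BJ)/def2-SVP: within 1.2 kcal/mol of that value eight times out of ten; of the 389 ranked pairs the ranking survives in 358; one reaction energy alone shifts by 7.4 kcal/mol in the median, at least double the 0.6 kcal/mol of a difference; what is measured is the change of level, not the error of either level. The rule, applied to this pair, misses by 1.6 kcal/mol, outside the 1.2 kcal/mol allowed; the (methoxycarbonyl)methyl member stays the lower member, at B3LYP-D3(BJ)/def2-SVP and at B3LYP-D3(BJ)/def2-TZVP.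

How often such an estimate holds was counted on some computed cases of the class; for further cases it may hold less often.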